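Start with the groups that you can read off the drawing: `CC/[C:8]([C:4](=[OH+])[CH:3]=[CH2:2])=[CH:5]\CC>>CC[C:8]1=[C:4](O)[CH+:3][CH2:2][C@@H:5]1CC`. As drawn, from left to right, this step is a Nazarov cyclisation.

Take the reactant atom by atom. C4 stands at its centre and carries a protonated oxygen, and that oxygen holds the formal positive charge of the molecule. On one side of C4 stands C3, a carbon with one hydrogen, double-bonded to C2, and C2 is a bare methylene end. On the other side stands C8, which carries an ethyl group and is double-bonded to C5. And C5? It holds one hydrogen and a second ethyl group. You are looking at two carbon-carbon double bonds on either side of one protonated carbonyl carbon: one has nothing but hydrogens at its far end, and the other has an ethyl group on each of its carbons.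

Which atoms meet? The outer ends of that chain, C2 and C5. The new bond C2-C5 forms, and it is the one bond made in this step. Does anything break away? No: reactant and product hold the same atoms and the same overall charge. What becomes of the double bonds? C2-C3 drops to a single bond, and C8-C5 drops to a single bond.

What is new in the product? It holds a five-membered ring of carbon atoms. In that ring, C5 is a stereocentre with its hydrogen and ethyl group, and C2 is a methylene group. C4 bears a neutral hydroxyl group and the ring's one double bond, shared with the ethyl-bearing carbon C8. C3, with its one hydrogen, bears the formal positive charge.

Electronic energies in the gas phase, barriers from the reactant at its lowest located minimum; both levels on geometries from B3LYP-D3(BJ)/def2-SVP.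

Between B3LYP-D3(BJ)/def2-SVP and B3LYP-D3(BJ)/def2-TZVP this step's barrier moves by -0.2 kcal/mol: from 16.5 kcal/mol to 16.3 kcal/mol.

Over 130 steps of the class, computed alike, that change has a median of -0.4 kcal/mol; its middle eight tenths run from -1.5 kcal/mol to +0.2 kcal/mol: this step lies inside that span.

A small median move, -0.4 kcal/mol: what counts on a next step of this class computed alike is the allowance, 1.1 kcal/mol around the barrier at B3LYP-D3(BJ)/def2-SVP with the median added: it held in eight of ten or more of these steps.

On this step itself 16.5 kcal/mol with the median added gives 16.1 kcal/mol, 0.2 kcal/mol from the 16.3 kcal/mol at B3LYP-D3(BJ)/def2-TZVP: within that allowance; with nothing added the two barriers lie 0.2 kcal/mol apart; this step is itself among the 130 steps counted.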